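`C1CC1C[C:7]1(CC2CC2)[N:2]=[N:5][CH2:1][S:4]1`

C1-N5 and N2-C7 are the two bonds that have to break in `C1CC1C[C:7]1(CC2CC2)[N:2]=[N:5][CH2:1][S:4]1>>C1CC1C[C-:7](CC1CC1)[S+:4]=[CH2:1].[N:5]#[N:2]`, and no bond between atoms that were apart has to be made. The step drawn here, read from left to right, is a loss of dinitrogen from a 2,5-dihydro-1,3,4-thiadiazole to a reactive thiocarbonyl ylide, which goes on to a thiirane in the Barton-Kellogg olefination. The reactant `[CH2:1]1[N:5]=[N:2][C:7](CC2CC2)(CC2CC2)[S:4]1` is a neutral five-membered ring of the atoms C7, N2, N5, C1 and S4, with a double bond between the two nitrogens N2 and N5. C1 is a methylene carbon between N5 and S4. C7 stands between N2 and S4 and carries two cyclopropylmethyl groups, each a methylene link to a three-membered carbon ring. On the product side stand two molecules. The first, `[N:5]#[N:2]`, is dinitrogen, made of N5 and N2, and N5-N2 rises to a triple bond. The second, `[CH2:1]=[S+:4][C-:7](CC1CC1)CC1CC1`, is the ylide, an open chain with sulfur S4 as its central atom, C1 at one end and C7 at the other. In it C1-S4 rises to a double bond, and S4 bears a formal positive charge. C7, bonded to S4 and the two methylene links, bears a formal negative charge. These two formal charges stand on neighbouring atoms and cancel, and the ylide is neutral overall, as the reactant is. The two levels differ in how the energy is computed, not in the structures: the geometries are those of B3LYP-D3(BJ)/def2-SVP; the energies are electronic, in the gas phase; by reaction energy is meant the difference between the separate, relaxed molecules of the two sides. This step's reaction energy reads 10.0 kcal/mol at B3LYP/def2-SVP and 15.2 kcal/mol at B3LYP-D3(BJ)/def2-SVP: the reaction energy shifts by +5.2 kcal/mol. Within the class, over 36 counted steps, the shift has a median of +5.2 kcal/mol, eight of ten from +3.3 kcal/mol to +6.3 kcal/mol; among those counted, this step lies inside that span. With a further step of this class in hand, the class's rule gives that step's reaction energy at B3LYP-D3(BJ)/def2-SVP as the one at B3LYP/def2-SVP plus 5.2 kcal/mol, give or take 1.9 kcal/mol, that span's farthest reach from its median; that margin is on the change of level alone. On this step 10.0 kcal/mol plus 5.2 kcal/mol gives 15.2 kcal/mol, which is the value computed at B3LYP-D3(BJ)/def2-SVP to the tenth; if the 5.2 kcal/mol is left out, the gap comes to 5.2 kcal/mol. This step's reaction energy is better taken from ωB97M-V/def2-TZVP, which on the same geometries gives +9.2 kcal/mol.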